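The forecaster thought of the aldehyde carbon-oxygen double bond at first sight of `CC(=O)O[C:4]([CH:5]=[CH2:7])=[CH2:3].FC(F)[CH:1]=[O:6]>>CC(=O)O[C:4]1=[CH:5][CH2:7][C@H:1](C(F)F)[O:6][CH2:3]1`: it should play the two-atom part opposite the four carbons of the diene. The drawing shows a chain running from C3 through C4 and C5 to C7, with the acetoxy group standing on C4. The aldehyde carbon C1 carries the difluoromethyl group and is double-bonded to O6. C7-C1 forms and C3-O6 forms. C5-C4 rises to a double bond. C4-C3, C7-C5 and C1-O6 each drop to a single bond. The product is a ring of six atoms. As drawn, from left to right, this step is a hetero-Diels-Alder reaction of a diene with a heterodienophile. Partner A is `[CH2:7]=[CH:5][C:4](=[CH2:3])OC(C)=O`, which bears C3, C4, C5 and C7, and partner B is `[O:6]=[CH:1]C(F)F`, which bears C1 and O6.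

The forecaster expected the acetoxy group to raise the electron density at C3. It reasoned that the difluoromethyl group would make C1 strongly electrophilic. In the forecaster's view the best electronic match would join C3 to C1. The forecaster concluded that joining C3 to O6 would bring weaker polar stabilization and a somewhat higher barrier than the alternative. It expected the activated aldehyde to keep that barrier in check. For the contacts themselves, the forecaster expected C7-C1 to run ahead, with C1 as the electrophilic end. It expected C3-O6 to stay long because oxygen should be less able to accept electron density early and the acetoxy-bearing fragment should be reluctant to give up its conjugation. The forecaster pictured both contacts still well stretched relative to their final single-bond lengths. It concluded that an exothermic step with such stretched bonds should have an early transition state.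

What has to be known to test any of this? The geometry comes before everything else, one contact at a time. Take the carbon-carbon contact: the optimised structure has C7-C1 at 2.03 Å at the transition state. The forecast of 2.08 Å for C7-C1 turned out 0.05 Å too long, which counts as a hit. And the carbon-oxygen contact? The same structure has C3-O6 at 2.07 Å. The forecast of 2.35 Å for C3-O6 turned out 0.28 Å too long. What can these distances be held against? As yardsticks serve C7-C1 at 1.53 Å at the product end of the path and C3-O6 at 1.41 Å.

A distance alone leaves open how much bond exists across it. By bond order is meant the Wiberg bond order in the IAO basis, by charge the IAO charge, at B3LYP-D3(BJ)/def2-SVP. How much is there across each contact? The calculation finds a bond order of 0.46 for C7-C1 at the transition state and a bond order of 0.34 for C3-O6. What of the bonds that change their order? The carbon frame of the diene has a bond order of 1.36 for C5-C4, a bond order of 1.42 for C7-C5 and a bond order of 1.46 for C4-C3, and the carbonyl has a bond order of 1.46 for C1-O6. Scaled to the whole change, C7-C1 stands at 46% of its change in bond order, and C3-O6 stands at 34% of its change in bond order. On average the two forming bonds stand at 40% of their change in bond order. Does anything interrupt the way there? The path runs in one stage. Where on the path does the saddle point stand, then? The blind forecast that the transition state would be early does not hold: this is a central transition state.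

Has charge crossed between the two molecules? Partner A has given up 0.24 e of charge at the transition state, and partner B has taken up 0.24 e of charge at the transition state. Which atoms of the aldehyde show it? The carbon goes from a charge of 0.24 e on C1 at the reactant end of the path to a charge of 0.13 e on C1 at the transition state, and the oxygen from a charge of -0.35 e on O6 at the reactant end of the path to a charge of -0.43 e on O6 at the transition state. Which pair of frontier orbitals faces the narrower gap? The gap from the HOMO of partner A to the LUMO of partner B at B3LYP-D3(BJ)/def2-SVP, 4.8 eV, is smaller than the gap from the HOMO of partner B to the LUMO of partner A at B3LYP-D3(BJ)/def2-SVP, 6.8 eV.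

What does reaching this geometry cost? Unless something else is named, barriers are counted from the separated molecules and given in electronic energy, in the gas phase, at PBE0-D3(BJ)/def2-TZVP//B3LYP-D3(BJ)/def2-SVP. Deforming each molecule has its price: the electronic distortion energy of partner A at B3LYP-D3(BJ)/def2-SVP in the gas phase, 25.5 kcal/mol, is larger than that of partner B, 13.8 kcal/mol. The reply of the pair is an electronic interaction energy of -26.4 kcal/mol between the two distorted partners at the transition state at B3LYP-D3(BJ)/def2-SVP in the gas phase. What lies at the far end of the step? The calculation arrives at a -37.8 kcal/mol reaction energy at PBE0-D3(BJ)/def2-TZVP//B3LYP-D3(BJ)/def2-SVP in the gas phase, in electronic energy, between the separate, relaxed molecules of the two sides.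

Can the medium be left aside? At B3LYP-D3(BJ)/def2-SVP, in electronic energy, the SMD (solvation model based on density) continuum model of toluene in place of the gas phase moves the barrier, counted from the separated molecules, by 0.5 kcal/mol: the two values count as about the same. A second solvent enters as well: at B3LYP-D3(BJ)/def2-SVP, in electronic energy, the SMD (solvation model based on density) continuum model of acetonitrile in place of the gas phase lowers the barrier, counted from the separated molecules, by 1.2 kcal/mol. The height itself remains to be asked, and one functional is a thin basis for it. One set of structures, the saddle point and the minima on both sides as optimised at B3LYP-D3(BJ)/def2-SVP, gives a barrier in electronic energy above the separated molecules in the gas phase of 12.8 kcal/mol at B3LYP-D3(BJ)/def2-SVP, 19.0 kcal/mol at M06-2X/def2-TZVP, 18.3 kcal/mol at ωB97X-D/6-311+G(d,p), 20.2 kcal/mol at ωB97X-D/def2-TZVP and 14.2 kcal/mol at PBE0-D3(BJ)/def2-TZVP. The blind forecast of 20.0 kcal/mol for the barrier in electronic energy above the separated molecules at PBE0-D3(BJ)/def2-TZVP//B3LYP-D3(BJ)/def2-SVP in the gas phase turned out 5.8 kcal/mol too high.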